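The forecaster could see the structures, the bonds that change, the level, the medium and the question asked. It could see no number of the calculation. The reaction as drawn is `Fc1c(F)c(F)c([N:8]=[N+:3]=[N-:4])c(F)c1F.C[C:2](C)=[CH:5]OC(F)(F)F>>C[C:2]1(C)[N:4]=[N:3][N:8](c2c(F)c(F)c(F)c(F)c2F)[C@H:5]1OC(F)(F)F`.

As drawn, from left to right, this step is a 1,3-dipolar cycloaddition of an azide to an alkene.

What do the drawings alone show? Partner A is `[N-:4]=[N+:3]=[N:8]c1c(F)c(F)c(F)c(F)c1F`, which bears N3, N4 and N8, and partner B is `C[C:2](C)=[CH:5]OC(F)(F)F`, which bears C2 and C5. The azide is a chain of three nitrogens, N8, N3 and N4, with a formal positive charge on N3 and a formal negative charge on N4. N8 carries the pentafluorophenyl ring. A double bond joins C2 and C5. C5 carries a hydrogen and the oxygen of the trifluoromethoxy group, and C2 carries two methyl groups. The drawn product has a five-membered ring that runs through C2, N4, N3, N8 and C5. N8-C5 forms and N4-C2 forms. C5-C2 drops to a single bond, and so does N8-N3. C5 keeps its hydrogen and its oxygen, and C2 keeps both methyl groups.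

What lengths and what barrier would somebody guess from these structures alone? The forecaster reasoned that the pentafluorophenyl ring would withdraw strongly from the azide. It expected the oxygen on C5 to push electron density onto C2, with the trifluoromethyl group blunting that push. The forecaster concluded that C2 should attack the terminal nitrogen N4 and that N4-C2 should be the more developed bond at the transition state. It expected N8-C5 to trail that bond. It also expected the two methyl groups on C2 to keep N4-C2 from getting very short. It guessed one length for each bond, a shorter one for N4-C2 and a longer one for N8-C5. The forecaster reasoned that this pairing of the two partners should lower the barrier noticeably. It expected the methyl groups and the blunted push to raise the barrier a little again. The forecaster expected a central transition state, with the forming bonds stretched beyond their final lengths and the alkene already partly pyramidalized.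

How many stages does the path have? The path has a single stage.

How long are the two new bonds at the saddle point? The optimised structure has N8-C5 measuring 2.19 Å at the transition state. The forecast of 2.35 Å for N8-C5 was 0.16 Å too long. The same structure has N4-C2 measuring 2.09 Å. The forecast of 2.05 Å for N4-C2 was 0.04 Å too short, which counts as a hit. The finished ring has N8-C5 measuring 1.43 Å at the product end of the path and N4-C2 measuring 1.49 Å.

How far has the bonding changed by the saddle point? Charges are IAO charges and bond orders are Wiberg bond orders in the IAO basis, at B3LYP-D3(BJ)/def2-SVP. The new links stand with a bond order of 0.29 for N8-C5 at the transition state and a bond order of 0.37 for N4-C2. The bonds already present in the partners show a bond order of 1.34 for N8-N3, a bond order of 2.10 for N4-N3 and a bond order of 1.45 for C5-C2. N8-C5 has covered 29% of the way to its product bond order, and N4-C2 has covered 38% of the way to its product bond order. On average the two forming bonds stand at 34% of their change in bond order. The blind forecast that the transition state would be central does not hold: this is an early transition state.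

How do the two ends of the path compare in energy? What follows is electronic energy at ωB97M-V/def2-TZVP on geometries from B3LYP-D3(BJ)/def2-SVP in the gas phase, with each barrier counted from the complex of the two partners, wherever nothing else is named. Between reactant complex and ring stands a reaction energy that comes to -27.6 kcal/mol between the minima at the two ends of the path, in electronic energy at ωB97M-V/def2-TZVP//B3LYP-D3(BJ)/def2-SVP in the gas phase.

What does it cost to bend the partners into their shapes at the saddle point? The electronic distortion energy of partner A at B3LYP-D3(BJ)/def2-SVP in the gas phase, 23.6 kcal/mol, is larger than that of partner B, 10.2 kcal/mol. Against that cost stands an electronic interaction energy of -21.4 kcal/mol between the two distorted partners at the transition state at B3LYP-D3(BJ)/def2-SVP in the gas phase.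

How high is the climb? One figure for it is a barrier of 12.3 kcal/mol above the separated molecules, in electronic energy at B3LYP-D3(BJ)/def2-SVP in the gas phase. The calculation then gives a barrier of 27.1 kcal/mol above the complex of the two partners, in electronic energy at ωB97M-V/def2-TZVP//B3LYP-D3(BJ)/def2-SVP in the gas phase. The blind forecast of 16.0 kcal/mol for the barrier in electronic energy above the complex of the two partners at ωB97M-V/def2-TZVP//B3LYP-D3(BJ)/def2-SVP in the gas phase was 11.1 kcal/mol too low.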